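`CC(=O)[C:2](C)=[N+:7]=[N-:6].FC[C:3]#[CH:1]`

Notes to self on this diazo and alkyne pair. C2 is the carbon end of the diazo unit, and it carries two groups: a methyl group and an acetyl group. N7 is the middle nitrogen, bonded to C2 and formally positive; N6 is the terminal nitrogen, formally negative. On the alkyne, C1 is the terminal carbon with its one hydrogen, and C3 is the inner carbon, which bears the fluoromethyl group. The reaction as drawn: `CC(=O)[C:2](C)=[N+:7]=[N-:6].FC[C:3]#[CH:1]>>CC(=O)[C@@:2]1(C)[N:7]=[N:6][CH:1]=[C:3]1CF`.

As drawn, from left to right, this step is a 1,3-dipolar cycloaddition of a diazo compound to an alkyne.

Reading the two sides: two bonds form, C2-C3 and N6-C1, and no bond is drawn as breaking. N6 pairs with the terminal carbon C1, and C2 pairs with C3, so the fluoromethyl group lands on the ring carbon next to C2. The product as drawn holds a five-membered ring. C2-N7 drops to a single bond. C3-C1 is drawn triple on the left and double on the right. C2 has three neighbours on the left and four on the right: the methyl group, the acetyl group, N7 and C3. The fluorine stays on its methylene carbon throughout.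

The drawing leaves open how high the climb is and where on the path the transition state lies. Now for the energies. Here the level is B3LYP-D3(BJ)/def2-SVP in the gas phase, energies are told in electronic energy and a barrier is measured from the complex of the two partners, save where something else is named. Also, by bond order is meant the Wiberg bond order in the IAO basis.

Where do C2-C3 and N6-C1 stand on the climb? The point at 25% of the stretch of the path in which the bonds change has an electronic energy at B3LYP-D3(BJ)/def2-SVP in the gas phase of 16.8 kcal/mol above the complex of the two partners, with 2.43 Å for C2-C3 (bond order 0.16), 2.29 Å for N6-C1 (0.20).

Where does the transition state lie? 36% of the stretch of the path in which the bonds change lies before the transition state.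

How high is it? From the calculation comes a barrier that comes to 18.5 kcal/mol above the complex of the two partners, in electronic energy at B3LYP-D3(BJ)/def2-SVP in the gas phase. Beside it stands a barrier that comes to 20.8 kcal/mol above the complex of the two partners, in electronic energy at ωB97M-V/def2-TZVP//B3LYP-D3(BJ)/def2-SVP in the gas phase.

How far have the two forming bonds come at the transition state? At the transition state the two forming bonds stand, on average, at 28% of their change in bond order; under 40% counts as early and over 60% as late, so it is early; the per cent of the stretch measures something else, the place on the way. The path has a single stage. At the transition state the reacting atoms form a ring of five atoms, and the shape is s-trans: the carbonyl group on C2 has its oxygen on the side of its bond to C2 away from the double bond C2-N7.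

Back to C2-C3 and N6-C1: the point at 98% of the stretch of the path in which the bonds change has an electronic energy at B3LYP-D3(BJ)/def2-SVP in the gas phase of 31.2 kcal/mol below the complex of the two partners, with 1.62 Å for C2-C3 (bond order 0.93), 1.50 Å for N6-C1 (1.05). The point at 98% of that stretch is not the path's end: its energy stands 11.3 kcal/mol above the minimum at the product end of the path. The calculation gives a reaction energy of -42.5 kcal/mol between the minima at the two ends of the path, in electronic energy at B3LYP-D3(BJ)/def2-SVP in the gas phase.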